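In the step `N1[C@@H:6]2[CH:4]=[CH:9][CH2:7][C@H:8]12>>N1[CH:6]=[CH:4][CH:9]=[CH:7][CH2:8]1`, a ring nitrogen bearing one hydrogen sits on C6 and on C8, a methylene group sits next to C8, and a carbon-carbon double bond sits next to C6. Steps of two public data sets, computed anew, with the same pattern of forming, breaking and order-changing bonds between the same elements make up its class. The reactant is a neutral fused bicyclic molecule: a three-membered ring of the nitrogen, C6 and C8 shares the C6-C8 bond with a five-membered all-carbon ring of C6, C4, C9, C7 and C8. C6 and C8 are the two fusion carbons, and each carries one hydrogen. C4 and C9 are joined by the double bond and also carry one hydrogen each. C7 is the methylene carbon, and H7 is one of its two hydrogens. Hydrogen is the sole substituent on the ring atoms. Two bonds break and one forms. C6-C8 breaks, which removes the bond shared by the two rings. C7-H7 breaks and C8-H7 forms, so H7 passes from C7 to the directly bonded C8. In the same step, C9-C4 drops to a single bond, while C7-C9 and C4-C6 each rise to a double bond. At the saddle point the reacting atoms H7, C7, C9, C4, C6 and C8 form a ring of six atoms. The product has a new six-membered ring of the nitrogen, C6, C4, C9, C7 and C8, with its double bonds at C4-C6 and C7-C9; C8 is now the methylene carbon of this ring and holds the former H7. The geometries come from B3LYP-D3(BJ)/def2-SVP; the barriers, electronic energies in the gas phase, count from the minimum at the reactant end of the path. 59.5 kcal/mol at M06-2X/def2-TZVP, 59.3 kcal/mol at ωB97M-V/def2-TZVP: this step's barrier moves by -0.2 kcal/mol between the two. The 30 steps of its class computed alike show +1.0 kcal/mol in the median for that change, eight of ten between +0.4 kcal/mol and +1.8 kcal/mol: this step lies under the lower end of that span. A next step of this class computed alike: its barrier at M06-2X/def2-TZVP plus the class's median, give or take 0.8 kcal/mol, is what to expect at ωB97M-V/def2-TZVP: it held in eight of ten or more of these steps. This step's own sum, 60.5 kcal/mol, misses its barrier at ωB97M-V/def2-TZVP by 1.2 kcal/mol: more than the allowance; with nothing added the two barriers lie 0.2 kcal/mol apart; this step is itself among the 30 steps counted.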